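Reacting atoms as drawn, in `C[N:5](C(N)=O)[CH2:1][CH2:3]C>>[H]/[C-:1]=[N+:5](\C)C(N)=O.C[CH3:3]`: N5 bears a methyl group and a carbamoyl group, C1 is the carbon of the propyl chain bound to N5, and C3 is its neighbour along that chain. A carbon-hydrogen bond forms, a carbon-carbon bond breaks, a carbon-hydrogen bond breaks and a carbon-nitrogen single bond becomes a double bond: this step and the other members of its class, steps that start from one molecule, taken from two public data sets and computed anew, share this pattern of bonds. Membership goes by the changing bonds and by which of them share an atom, not by what else the molecule bears; the largest member has 10 non-hydrogen atoms.

The reactant `C[CH2:3][CH2:1][N:5](C)C(N)=O` is a urea: the carbonyl carbon carries an unsubstituted amino group on one side and N5 on the other. N5 has no hydrogen; its three substituents are the carbonyl carbon, the methyl group and the propyl chain. Along that chain, C1 and C3 are both methylene groups, and the terminal methyl group sits on C3. C1 carries two hydrogens, one of them H1.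

Three of the changing bonds meet around C1 and C3. C1-C3 breaks, which parts the propyl chain between its two methylene groups. C1-H1 breaks and C3-H1 forms in the same step. At the saddle point C1, C3 and H1 make up a three-membered ring, and N5 lies outside it. C1-N5 rises to a double bond.

Two molecules come out of the one. The first is ethane, `C[CH3:3]`, where C3 bears the former H1 as its third hydrogen. The second is `[H]/[C-:1]=[N+:5](\C)C(N)=O`: C1 bears one hydrogen and a formal negative charge, and N5, double-bonded to C1, bears a formal positive charge.

B3LYP-D3(BJ)/def2-SVP for energies, geometries and harmonic frequencies alike, an ideal gas at 298.15 K and 1 atm; in this class one molecule passes through the saddle point, and barriers count from the minimum at the reactant end of the path. A Gibbs free energy of activation adds to the electronic barrier the changes in zero-point energy, thermal enthalpy and, times minus the temperature, entropy. This step has an electronic barrier of 73.9 kcal/mol; in free energy it stands at 68.9 kcal/mol: a correction of -5.0 kcal/mol. -0.4 kcal/mol is the entropy term by itself: translation and nearly all rotation of the single molecule carry through to the saddle point unchanged. In the 89 steps counted for this class the median correction is -5.5 kcal/mol, four in five from -6.4 kcal/mol to -4.3 kcal/mol; this step's correction lies inside that range. To estimate a further step of this class, take 5.5 kcal/mol off its electronic barrier and expect to be within 1.2 kcal/mol, as for at least four in five counted steps. Checked on this step itself: 68.4 kcal/mol from the rule, 68.9 kcal/mol from the calculation, a distance of 0.5 kcal/mol, inside the margin.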